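`CN(C)/[CH:7]=[CH:4]/[CH:2]=[CH2:6].C[N:5]=[O:9]`

Let us start with the bonds. Two new bonds have to be made, C7-N5 and C6-O9. Nothing is broken outright. C7-C4 drops to a single bond, C2-C6 drops to a single bond, and N5-O9 drops to a single bond as well. In the middle of the carbon chain, C4-C2 rises to a double bond.

Now we draw the two molecules. The diene is `CN(C)/[CH:7]=[CH:4]/[CH:2]=[CH2:6]`, with the dimethylamino group on C7 and a plain methylene end at C6. Its partner is `C[N:5]=[O:9]`, a methyl group on N5 and a double bond from N5 to O9. The nitrogen end goes to the carbon that bears the amino group, the oxygen end goes to the methylene carbon, and we arrive at `CN(C)[C@H:7]1[CH:4]=[CH:2][CH2:6][O:9][N:5]1C`. As drawn, that product is a six-membered ring with nitrogen and oxygen as neighbours in it.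

At the saddle point the reacting atoms form a ring of six atoms, and the approach is exo. The saddle point and the minima on both sides of it are optimised at B3LYP-D3(BJ)/def2-SVP in the gas phase. Every other level we write on the board today is a single point on those same structures.

What do we want to know? How high is the barrier at the level of the geometries? What does each change of level do to that number, and by how much? We leave these open and go through the levels by name, keeping the smallest basis set for the start.

We need a convention for the energies: barriers are counted from the separated molecules; unless something else is named they are given in electronic energy, in the gas phase, at B3LYP-D3(BJ)/def2-SVP.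

The shifts come before the barriers themselves. We keep the basis set of the geometries and exchange the rest: in electronic energy in the gas phase, the change from B3LYP-D3(BJ)/def2-SVP to ωB97X-D/def2-SVP//B3LYP-D3(BJ)/def2-SVP raises the barrier, counted from the separated molecules, by 5.8 kcal/mol. Next on the board is the level with the Pople basis set: in electronic energy in the gas phase, the change from B3LYP-D3(BJ)/def2-SVP to ωB97X-D/6-311+G(d,p)//B3LYP-D3(BJ)/def2-SVP raises the barrier, counted from the separated molecules, by 7.3 kcal/mol. Then the level with the triple-zeta basis set: in electronic energy in the gas phase, the change from B3LYP-D3(BJ)/def2-SVP to ωB97X-D/def2-TZVP//B3LYP-D3(BJ)/def2-SVP raises the barrier, counted from the separated molecules, by 9.1 kcal/mol.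

Now the heights. For the geometries' own level we write down a barrier of 13.3 kcal/mol in electronic energy above the separated molecules at B3LYP-D3(BJ)/def2-SVP in the gas phase. Under it goes a barrier of 19.1 kcal/mol in electronic energy above the separated molecules at ωB97X-D/def2-SVP//B3LYP-D3(BJ)/def2-SVP in the gas phase. The third line of the board holds a barrier of 20.6 kcal/mol in electronic energy above the separated molecules at ωB97X-D/6-311+G(d,p)//B3LYP-D3(BJ)/def2-SVP in the gas phase. The fourth line holds a barrier of 22.4 kcal/mol in electronic energy above the separated molecules at ωB97X-D/def2-TZVP//B3LYP-D3(BJ)/def2-SVP in the gas phase.

The reaction energies get a corner of their own, in the same order of levels. The calculation finds a reaction energy of -29.2 kcal/mol in electronic energy between the separate, relaxed molecules of the two sides at B3LYP-D3(BJ)/def2-SVP in the gas phase. Beside it we put a reaction energy of -34.8 kcal/mol in electronic energy between the separate, relaxed molecules of the two sides at ωB97X-D/def2-SVP//B3LYP-D3(BJ)/def2-SVP in the gas phase. Then comes a reaction energy of -29.3 kcal/mol in electronic energy between the separate, relaxed molecules of the two sides at ωB97X-D/6-311+G(d,p)//B3LYP-D3(BJ)/def2-SVP in the gas phase. The corner closes with a reaction energy of -27.5 kcal/mol in electronic energy between the separate, relaxed molecules of the two sides at ωB97X-D/def2-TZVP//B3LYP-D3(BJ)/def2-SVP in the gas phase.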